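Look at what the forecaster had in front of it: structures, the bonds that change, a level and a medium, and not one computed number. It had no energies, no distances and no charges. Here is the step it faced: `C[N+:4](=[CH2:2])[N-:5]C(=O)C(F)(F)F.CC(C)[C:9]#[CH:6]>>CC(C)[C:9]1=[CH:6][N:5](C(=O)C(F)(F)F)[N:4](C)[CH2:2]1`.

The step drawn here, read from left to right, is a 1,3-dipolar cycloaddition of an azomethine imine to an alkyne.

Partner A is `[CH2:2]=[N+:4](C)[N-:5]C(=O)C(F)(F)F`, which bears C2, N4 and N5, and partner B is `[CH:6]#[C:9]C(C)C`, which bears C6 and C9.

What can you read off the drawing? N5 bears the trifluoroacetyl group, C9 bears the isopropyl group, and C6 is the terminal alkyne carbon. C2-C9 and N5-C6 form, C2-N4 drops to a single bond, and C9-C6 goes from a triple to a double bond. The product holds a five-membered ring.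

So what would you reason from that alone? The forecaster reasoned that C6 should carry the larger orbital coefficient and be the easier end to reach. N5-C6 was therefore expected to be the shorter forming bond at the transition state. The forecaster expected the longer contact at C2-C9, the end next to the isopropyl group.

And the height of the barrier? The forecaster argued that the linear alkyne would have to bend. It reasoned that the acyl group on N5 would weaken the attack on the alkyne. Bringing two molecules into one constrained geometry should cost entropy as well, and from these costs it guessed a figure for the free-energy barrier. The step should be strongly exergonic, so the forecaster concluded that the transition state would lie early, with long forming bonds.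

Now you turn to the calculation. The path runs in one stage, and the saddle point has a single imaginary frequency of 324i cm-1.

What are the distances at that saddle point? For the carbon-carbon contact, the optimised structure has a C2-C9 distance of 2.19 Å at the transition state. The forecast of 2.50 Å for C2-C9 is 0.31 Å longer than the calculated value. On the nitrogen side, the geometry shows an N5-C6 distance of 2.32 Å. The forecast of 2.20 Å for N5-C6 is 0.12 Å shorter than the calculated value and counts as a hit. But the guess that N5-C6 would be the shorter forming bond does not hold: C2-C9 is the shorter one at the transition state. For scale, the finished ring has a C2-C9 distance of 1.51 Å at the product end of the path and an N5-C6 distance of 1.41 Å.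

How high is the climb to this point? Unless something else is named, barriers are counted from the separated molecules and given in free energy (harmonic, 1 atm), in the gas phase, at ωB97M-V/def2-TZVP//B3LYP-D3(BJ)/def2-SVP. The whole step comes with a reaction energy of -39.8 kcal/mol between the separate, relaxed molecules of the two sides, in free energy (harmonic, 1 atm) at ωB97M-V/def2-TZVP//B3LYP-D3(BJ)/def2-SVP in the gas phase. One set of structures, the saddle point and the minima on both sides as optimised at B3LYP-D3(BJ)/def2-SVP, gives a barrier in free energy (harmonic, 1 atm) above the separated molecules in the gas phase of 21.3 kcal/mol at B3LYP-D3(BJ)/def2-SVP, 24.1 kcal/mol at M06-2X/6-31G(d), 24.1 kcal/mol at PBE0-D3(BJ)/def2-TZVP, 26.6 kcal/mol at ωB97X-D/6-311+G(d,p) and 27.3 kcal/mol at ωB97M-V/def2-TZVP. The blind forecast of 25.0 kcal/mol for the barrier in free energy (harmonic, 1 atm) above the separated molecules at ωB97M-V/def2-TZVP//B3LYP-D3(BJ)/def2-SVP in the gas phase lies 2.3 kcal/mol under the calculated value.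

What does a surrounding continuum do to that climb? Here, at B3LYP-D3(BJ)/def2-SVP, in electronic energy, the SMD (solvation model based on density) continuum model of toluene in place of the gas phase raises the barrier, counted from the separated molecules, by 1.7 kcal/mol. With the other medium, at B3LYP-D3(BJ)/def2-SVP, in electronic energy, the SMD (solvation model based on density) continuum model of acetonitrile in place of the gas phase raises the barrier, counted from the separated molecules, by 3.2 kcal/mol.

Next, look at the frontier orbitals. The calculation has the HOMO of partner A at -6.7 eV at B3LYP-D3(BJ)/def2-SVP and the LUMO of partner A at -2.4 eV at B3LYP-D3(BJ)/def2-SVP. Across from these stand the HOMO of partner B at -7.3 eV at B3LYP-D3(BJ)/def2-SVP and the LUMO of partner B at 1.0 eV at B3LYP-D3(BJ)/def2-SVP. Which pairing has the narrower gap? The gap from the HOMO of partner A to the LUMO of partner B at B3LYP-D3(BJ)/def2-SVP, 7.8 eV, is larger than the gap from the HOMO of partner B to the LUMO of partner A at B3LYP-D3(BJ)/def2-SVP, 4.9 eV.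

Now you need charges and bond orders, and the charges are IAO charges and the bond orders are of Wiberg's kind, in the IAO basis, at B3LYP-D3(BJ)/def2-SVP. On the way to the saddle point, the path takes you from a charge of -0.38 e on N5 at the reactant end of the path to a charge of -0.31 e on N5 at the transition state. On the alkyne end facing it, you go from a charge of -0.24 e on C6 at the reactant end of the path to a charge of -0.17 e on C6 at the transition state. At the other pair of atoms, the methylene end goes from a charge of -0.15 e on C2 at the reactant end of the path to a charge of -0.13 e on C2 at the transition state. Its alkyne counterpart goes from a charge of -0.05 e on C9 at the reactant end of the path to a charge of -0.08 e on C9 at the transition state.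

How far have the bonds come? The saddle point carries a bond order of 0.32 for C2-C9 and a bond order of 0.24 for N5-C6. The two bonds of the starting molecules stand at a bond order of 1.43 for C2-N4 and a bond order of 2.52 for C9-C6. C2-C9 has covered 32% of the way to its product bond order, and N5-C6 has covered 22% of the way to its product bond order. On average the two forming bonds stand at 27% of their change in bond order, with a synchronicity of 0.81 at the transition state. In the motion across the saddle, C2-C9 makes up 77% of the stretching of the two forming bonds in the imaginary mode, and N5-C6 makes up 23% of the stretching of the two forming bonds in the imaginary mode.

Where does that leave the saddle point on the path? The blind forecast that the transition state would be early holds: this is an early transition state.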